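Which groups sit on or next to the reacting atoms of `N#C[C@@H:6]1[C:3](=O)[CH:5]=[C:7]1c1ccc(C(F)(F)F)cc1>>N#C/[CH:6]=[C:7](/c1ccc(C(F)(F)F)cc1)[CH:5]=[C:3]=O`?

As drawn, from left to right, this step is an electrocyclic ring opening of a cyclobutenone to a vinylketene.

The reactant is built on a ring of four carbons: C3, C5, C6 and C7. C6 is the one saturated ring carbon and a stereocentre; it bears the cyano group and one hydrogen. C3 is the carbonyl carbon, bonded to its oxygen, to C5 and to C6. C5 bears one hydrogen and is doubly bonded to C7. C7 bears a phenyl ring with a trifluoromethyl group at the para position, and a single bond joins it to C6. The cyano group and the aryl ring therefore stand on neighbouring ring carbons, and the carbonyl group stands next to the carbon that bears the cyano group.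

Which bond is lost? C3-C6 breaks: the carbonyl carbon parts from the carbon that bears the cyano group, and the ring opens into a chain of the same four carbons. No bond forms between atoms that were apart; the remaining changes are changes of order.

What becomes of the other ring bonds? C7-C6 rises to a double bond, C5-C7 drops to a single bond and C3-C5 rises to a double bond.

What does the product hold that is new? C3 now bears two double bonds, one to C5 and one to its oxygen: the ketene unit at the end of the chain. C6 is now an alkene carbon with the cyano group and its hydrogen. Across the C6-C7 double bond, as drawn, the cyano group stands on the side of C5 and the aryl ring on the opposite side.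

The geometries come from B3LYP-D3(BJ)/def2-SVP; the barriers, electronic energies in the gas phase, count from the minimum at the reactant end of the path. The barrier of this step: 21.2 kcal/mol at B3LYP-D3(BJ)/def2-SVP; 24.1 kcal/mol at ωB97M-V/def2-TZVP; the move, +2.9 kcal/mol. In its class, 91 steps computed alike, the same change comes to +4.1 kcal/mol in the median and to between +2.9 kcal/mol and +5.2 kcal/mol in eight of ten: this step lies at the lower edge of that span. For a next step of this class computed alike: add the class's median to the barrier at B3LYP-D3(BJ)/def2-SVP and allow for 1.2 kcal/mol: so near the sum came to the barrier at ωB97M-V/def2-TZVP in eight of ten or more of these steps. For this step the sum is 25.3 kcal/mol and the barrier at ωB97M-V/def2-TZVP 24.1 kcal/mol: 1.2 kcal/mol apart, within the allowance.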